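The problem as it is set: a hydroxy-substituted three-membered nitrogen ring meets formaldehyde and the two end as one open-chain molecule, `CC(=O)[C:7]1([OH:6])N[CH:5]1C.[O:1]=[CH2:2]>>CC(=O)[C:7](N[CH:5](C)[CH2:2][OH:1])=[O:6]`. How high is the barrier, and what is the reaction energy? The convention for the answer: barriers are counted from the separate reactants, each as the data set optimised it on its own; unless something else is named they are given in electronic energy, in the gas phase, at B3LYP-D3/TZVP. The RGD1 data set gives the energies, at B3LYP-D3/TZVP; ours, on the set's geometries, are the bond orders and charges, at B3LYP-D3(BJ)/def2-SVP; the set assigned the saddle point to this reaction with a trained classifier, and it reports no path followed from it at a DFT level.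

The solution begins with the drawn structures. In the reactant `CC(=O)[C:7]1([OH:6])N[CH:5]1C` the ring is made of C7, C5 and the nitrogen atom. C7 bears the hydroxyl group O6-H6 and an acetyl group, and C5 bears a methyl group. The other reactant is `[CH2:2]=[O:1]`, with O1 doubly bonded to C2. In the product `CC(=O)[C:7](=[O:6])N[CH:5](C)[CH2:2][OH:1]` the ring is open. C5-C7 breaks and C5-C2 forms, which puts the formaldehyde carbon on the carbon that bears the methyl group. O6-H6 breaks and O1-H6 forms, which leaves a primary alcohol. C7-O6 rises to a double bond, and C2-O1 drops to a single bond. The atoms H6, O6, C7, C5, C2 and O1 make a ring of six at the saddle point, and all six changes belong to this one step.

What would one say of the barrier from the structures alone? The forecaster reasoned that opening the small ring should help as the ring bond stretches. It thought that the hydroxyl group, the nitrogen and the neighbouring acetyl group would stabilise the growing carbonyl character at the ring carbon, so that the proton should be given up readily. It judged that formaldehyde should be an unhindered and very reactive partner. Against this, the forecaster argued that breaking a carbon-carbon single bond in a six-atom array would cost more than a hydrogen shift. A very low barrier was therefore not expected.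

For this step the calculation gives a barrier in electronic energy at B3LYP-D3/TZVP in the gas phase (above the separate reactants, each as the data set optimised it on its own) that comes to 27.3 kcal/mol. On the barrier: the blind forecast of 27.0 kcal/mol for the barrier in electronic energy at B3LYP-D3/TZVP in the gas phase (above the separate reactants, each as the data set optimised it on its own) was 0.3 kcal/mol too low, which counts as a hit.

The product holds a new amide carbonyl group, an opened ring and an alcohol, and the next question is what that is worth in energy. The calculation gives a reaction energy in electronic energy at B3LYP-D3/TZVP in the gas phase (between the molecules of the two sides, each as the data set optimised it on its own) that comes to -52.8 kcal/mol. For the way back it gives a reverse barrier in electronic energy at B3LYP-D3/TZVP in the gas phase (above the product as the data set optimised it on its own) that comes to 80.1 kcal/mol.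

Then the geometry of the saddle point. The forecaster expected a strongly energy-releasing step to have a reactant-like transition state, so that the new carbon-carbon bond would still be long. It thought that the proton transfer would be less advanced than the carbon-carbon reorganisation, so that the hydroxyl bond should be stretched only a little.

The calculated saddle point shows C5-C2 at 2.23 Å and O1-H6 at 1.21 Å and C5-C7 at 1.88 Å and O6-H6 at 1.20 Å at the transition state. On the new carbon-carbon bond: the forecast of 2.20 Å for C5-C2 was 0.03 Å too short, which counts as a hit. On the hydroxyl bond: the forecast of 1.15 Å for O6-H6 was 0.05 Å too short, which counts as a hit.

How far has each bond changed at that point? A word on the measures comes in here: the charges are IAO charges and the bond orders are of Wiberg's kind, in the IAO basis, at B3LYP-D3(BJ)/def2-SVP on the data set's geometries. On the two breaking bonds: C5-C7 has made 52% of its change in bond order at the transition state, and O6-H6 has made 52% of its change in bond order. On the two forming bonds: C5-C2 has made 39% of its change in bond order, and O1-H6 has made 52% of its change in bond order. By these bond orders, the guess that the proton transfer would be less advanced than the carbon-carbon reorganisation did not hold. Over all four, the four forming and breaking bonds have made 49% of their change in bond order on average, and this is a central transition state. The two carbon-oxygen bonds show a C7-O6 bond order of 1.31 at the transition state and a C2-O1 bond order of 1.39. The calculation also gives a synchronicity of 0.93 at the transition state.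

Answer: a barrier of 27.3 kcal/mol in electronic energy at B3LYP-D3/TZVP in the gas phase (above the separate reactants, each as the data set optimised it on its own); a reaction energy of -52.8 kcal/mol in electronic energy at B3LYP-D3/TZVP in the gas phase (between the molecules of the two sides, each as the data set optimised it on its own).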